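`c1cc([C@@H:5]2[CH:6]=[CH:8][CH2:9][N:4]=[N:2]2)co1`

Two bonds have to break, C5-N2 and C9-N4, in the reaction `c1cc([C@@H:5]2[CH:6]=[CH:8][CH2:9][N:4]=[N:2]2)co1>>c1cc(/[CH:5]=[CH:6]\[CH:8]=[CH2:9])co1.[N:2]#[N:4]`. The step drawn here, read from left to right, is a retro-Diels-Alder loss of dinitrogen from a 3,6-dihydropyridazine to a diene.

The left side is a single molecule with a six-membered ring of four carbons and two nitrogens. C5 carries one hydrogen and a furan ring, attached through a ring carbon that is not a neighbour of the furan oxygen, and the drawing gives C5 a defined configuration. C5 is bonded to N2, N2 is double-bonded to N4, and N4 is bonded to C9, a methylene carbon. C6 and C8, each with one hydrogen, carry the carbon-carbon double bond of the ring and link C5 to C9. The right side is two separate molecules. One is dinitrogen, made of N2 and N4 alone, where N4-N2 rises to a triple bond. The other is an open chain of four carbons with the furan ring on its end carbon, C5. No pair of atoms is newly joined on the right. C5-C6 rises to a double bond, drawn cis, with the furan ring and C8 on the same side of it, and C5 is no longer a stereocentre. C8-C9 rises to a double bond, which leaves C9 as a methylene end. C6-C8 drops to a single bond.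

Each reaction energy is taken between the separate, relaxed molecules of the two sides; all energies are electronic energies in the gas phase; both levels are run on one set of geometries, from B3LYP-D3(BJ)/def2-SVP. This step's reaction energy is -42.0 kcal/mol at B3LYP/def2-SVP and -36.5 kcal/mol at B3LYP-D3(BJ)/def2-SVP: a shift of +5.5 kcal/mol. Within the class, over 345 counted steps, the median shift is +3.9 kcal/mol and eight of ten fall between +3.3 kcal/mol and +5.6 kcal/mol; this step is among those counted and lies inside that span. For a further step of this class, add 3.9 kcal/mol to the value at B3LYP/def2-SVP, and the result estimates its reaction energy at B3LYP-D3(BJ)/def2-SVP, usually to within 1.7 kcal/mol, that span's farthest reach from its median; it is the shift's spread that the margin measures: how near either level comes to the true value is another matter. This step by the rule: -42.0 kcal/mol plus 3.9 kcal/mol comes to -38.1 kcal/mol; the calculation at B3LYP-D3(BJ)/def2-SVP has -36.5 kcal/mol; the difference, 1.6 kcal/mol, is inside the margin.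

How often such an estimate holds was counted on some computed cases of the class; for further cases it may hold less often.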